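`O=[c:2]1[o:8][c:7](-c2ccc(-c3cc(F)cc(F)c3)o2)[n:9][s:5]1`

Let us start with what is drawn on the board. The reacting part is a five-membered ring: C2 binds O8 and S5, O8 binds C7, C7 binds N9, and N9 binds S5. C2 also carries a carbonyl oxygen. On C7 sits a furan, joined through a carbon next to the furan oxygen, and the other carbon next to that oxygen carries the group we vary. Our two reactants are `O=c1oc(-c2ccc(-c3cc(F)cc(F)c3)o2)ns1`, the 3,5-difluorophenyl member, and `C[Si](C)(C)Cc1ccc(-c2nsc(=O)o2)o1`, the (trimethylsilyl)methyl member. We write the step for the first of them as `O=[c:2]1[o:8][c:7](-c2ccc(-c3cc(F)cc(F)c3)o2)[n:9][s:5]1>>O=[C:2]=[O:8].Fc1cc(F)cc(-c2ccc([C:7]#[N+:9][S-:5])o2)c1`. Two bonds break, C7-O8 and S5-C2. Carbon dioxide leaves, and C7, N9 and S5 stay on the furan. The varied group sits on no atom that changes a bond and next to none, and the whole furan stands between it and C7.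

The forecaster pictured partial positive character developing at C7, and it reasoned that the furan would conjugate with that carbon. Donation into the furan should then stabilize C7, and withdrawal from the furan should do the opposite. The forecaster judged that the (trimethylsilyl)methyl group would enrich the furan and C7. It thought the 3,5-difluorophenyl group would on balance draw density from both. Both effects should weaken across the furan. The forecaster concluded that the (trimethylsilyl)methyl member would have the lower barrier, and it guessed a figure for the gap.

Unless something else is named, an energy here is an electronic energy at ωB97M-V/def2-TZVP on geometries from B3LYP-D3(BJ)/def2-SVP in the gas phase, and a barrier is counted from the reactant at its lowest located minimum. On the direction of the effect, the blind forecast that the (trimethylsilyl)methyl member would have the lower barrier holds: the barrier in electronic energy above the reactant at its lowest located minimum at ωB97M-V/def2-TZVP//B3LYP-D3(BJ)/def2-SVP in the gas phase for the 3,5-difluorophenyl member, 43.9 kcal/mol, is higher than that for the (trimethylsilyl)methyl member, 39.5 kcal/mol. The blind forecast of 1.2 kcal/mol for the gap by which the (trimethylsilyl)methyl member would lie below the other, both barriers taken in electronic energy above the reactant at its lowest located minimum at ωB97M-V/def2-TZVP//B3LYP-D3(BJ)/def2-SVP in the gas phase, came out 3.2 kcal/mol too small. We carry one difference on to the transition states: the barrier in electronic energy above the reactant at its lowest located minimum at ωB97M-V/def2-TZVP//B3LYP-D3(BJ)/def2-SVP in the gas phase of the (trimethylsilyl)methyl member lies 4.4 kcal/mol below that of the 3,5-difluorophenyl member.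

Now we look at those two structures. By bond order is meant the Wiberg bond order in the IAO basis, by charge the IAO charge, at B3LYP-D3(BJ)/def2-SVP. C7 is the reacting atom bonded to the furan, and we begin with it and with C7-O8. The two members are about the same in the share of its change in bond order that C7-O8 has made and the charge on C7, all at the transition state. Then we turn to S5-C2, across the ring. The share of its change in bond order that S5-C2 has made at the transition state of the 3,5-difluorophenyl member, 52%, is larger than that at the transition state of the (trimethylsilyl)methyl member, 42%. Within each member we set the two breaking bonds side by side: C7-O8 is further along than S5-C2 at the transition state of the 3,5-difluorophenyl member, and at the transition state of the (trimethylsilyl)methyl member, S5-C2 is less advanced than C7-O8.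

Now we look at the end of the step, where the reaction energy in electronic energy between the separate, relaxed molecules of the two sides at ωB97M-V/def2-TZVP//B3LYP-D3(BJ)/def2-SVP in the gas phase for the 3,5-difluorophenyl member, 22.2 kcal/mol, and that for the (trimethylsilyl)methyl member, 21.7 kcal/mol, are about the same.

Back at the transition states, we take the two ring atoms that leave in carbon dioxide. The charge on C2 at the transition state of the 3,5-difluorophenyl member, 0.52 e, is more positive than that at the transition state of the (trimethylsilyl)methyl member, 0.49 e, and the charge on O8 at the transition state of the 3,5-difluorophenyl member, -0.42 e, is more positive than that at the transition state of the (trimethylsilyl)methyl member, -0.45 e. One atom of the breaking bonds remains on the board, S5, which stays with the furan fragment. The charge on S5 at the transition state of the 3,5-difluorophenyl member, 0.10 e, is more negative than that at the transition state of the (trimethylsilyl)methyl member, 0.15 e.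

Does the charge on S5 at the transition state go along with the barrier here?

In this pair the lower barrier in electronic energy above the reactant at its lowest located minimum at ωB97M-V/def2-TZVP//B3LYP-D3(BJ)/def2-SVP in the gas phase goes with the more positive charge on S5 at the transition state.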